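Start with the groups in `CC(C)C[C:3](=O)[O:2]/[CH:7]=[CH:8]\[CH:9]=[N:5]\C>>CC(C)C[C:3](=O)[N:5](C)/[CH:9]=[CH:8]\[CH:7]=[O:2]`. C3 is the carbonyl carbon of an ester: it bears its own carbonyl oxygen, which has no label, a methylene that carries an isopropyl group, and O2. O2 links C3 to C7, so the reactant is an enol ester. The step drawn here, read from left to right, is a 1,5-shift of an acyl group from oxygen to nitrogen.

The chain between the two ends of the shift reads O2, C7, C8, C9, N5. C7 and C8 share a carbon-carbon double bond, drawn cis, with O2 and C9 on the same side of it. Each of C7, C8 and C9 bears one hydrogen. C8 joins C9 by a single bond, and C9 is the carbon of an imine, double-bonded to N5. N5 bears a methyl group, which stands trans to C8 across that imine bond. The reactant is an open chain with no ring, and as drawn C3 and N5 share no bond. Neither molecule carries a formal charge.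

At C3, N5-C3 forms and O2-C3 breaks, so the acyl group with its isopropyl end stays whole and ends up on N5. Along the chain, C7-O2 rises to a double bond, C8-C7 drops to a single bond, C9-C8 rises to a double bond, and N5-C9 drops to a single bond. The product `CC(C)C[C:3](=O)[N:5](C)/[CH:9]=[CH:8]\[CH:7]=[O:2]` is an amide at one end and an aldehyde at the other: N5 bears the methyl group, C3 and C9, while C7 is the aldehyde carbon with O2 as its oxygen. Its carbon-carbon double bond is drawn cis, with N5 and C7 on the same side.

Barriers from the reactant at its lowest located minimum, in electronic energy, in the gas phase, on geometries optimised at B3LYP-D3(BJ)/def2-SVP. From B3LYP-D3(BJ)/def2-SVP to B3LYP-D3(BJ)/def2-TZVP this step's barrier goes from 12.1 kcal/mol to 14.8 kcal/mol: by +2.7 kcal/mol. In its class, 106 steps computed alike, the same change comes to +2.0 kcal/mol in the median and to between +0.8 kcal/mol and +2.5 kcal/mol in eight of ten: this step lies over the upper end of that span. What to allow for on a next step of this class computed alike: 1.2 kcal/mol around the barrier at B3LYP-D3(BJ)/def2-SVP with the class's median added, as in eight of ten or more of these steps. This step's own sum, 14.1 kcal/mol, misses its barrier at B3LYP-D3(BJ)/def2-TZVP by 0.7 kcal/mol: within the allowance; that allowance is the span's longer side: a step can lie beyond the nearer end of the span and within the allowance; without the median added the miss is 2.7 kcal/mol; this step is itself among the 106 steps counted.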